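Look at what hangs on the reacting atoms in `C[C@:1]1(CC#N)[CH:6]=[CH:5][O:7]1>>C/[C:1](CC#N)=[CH:6]/[CH:5]=[O:7]`: C1 carries a methyl group and a cyanomethyl arm, while C5 and C6 each carry one hydrogen. The step drawn here, read from left to right, is a four-electron ring opening of a 2H-oxete.

The starting molecule, `C[C@:1]1(CC#N)[CH:6]=[CH:5][O:7]1`, is a ring of four atoms: C1, C6, C5 and O7 in that order, with O7 bonded back to C1. C1 is the saturated carbon of the ring and its stereocentre, bonded to O7, to C6, to the methyl group and to the methylene carbon of the arm. It bears no hydrogen. C5 and C6 are the two alkene carbons of the ring, and C5 is also bonded to O7, so the ring oxygen sits between the alkene carbon C5 and the saturated carbon C1. The cyano group stands at the end of the arm, one carbon away from C1, outside the ring. The arm and the methyl group stay bonded to C1 on both sides of the arrow. One molecule goes in and one comes out, with the same atoms, and neither side carries a formal charge.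

The one bond that breaks is O7-C1, and that opens the ring. C6-C1 rises to a double bond, O7-C5 rises to a double bond, and C5-C6 drops to a single bond. What is new in `C/[C:1](=[CH:6]/[CH:5]=[O:7])CC#N` is an open chain with an aldehyde at C5 and an alkene at C1, whose carbon now bears the methyl group and the arm and is no longer a stereocentre.

Barriers from the reactant at its lowest located minimum, in electronic energy, in the gas phase, on geometries optimised at B3LYP-D3(BJ)/def2-SVP. The barrier of this step: 31.9 kcal/mol at M06-2X/def2-TZVP; 29.1 kcal/mol at ωB97M-V/def2-TZVP; the move, -2.8 kcal/mol. Of its class 206 steps are computed alike: for them that move has a median of -2.7 kcal/mol, and eight of ten lie between -3.1 kcal/mol and -2.3 kcal/mol: this step lies inside that span. Add the class's median to a barrier at M06-2X/def2-TZVP: in eight of ten or more of these steps the sum lay within 0.4 kcal/mol of the barrier at ωB97M-V/def2-TZVP; on a next step of the class allow for as much. For this step the sum is 29.2 kcal/mol and the barrier at ωB97M-V/def2-TZVP 29.1 kcal/mol: 0.1 kcal/mol apart, within the allowance.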